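`O=[C:3]1[CH2:1][C@@H:4](C(F)(F)F)[O:9]1>>O=[C:3]=[CH2:1].FC(F)(F)[CH:4]=[O:9]`

`CCC[C@H:4]1[CH2:1][C:3](=O)[O:9]1>>CCC[CH:4]=[O:9].O=[C:3]=[CH2:1]`

As drawn, from left to right, either reaction is a [2+2] cycloreversion of a beta-lactone to a ketene and a carbonyl compound.

The single change between the two structures is the group on C4: a trifluoromethyl group in the trifluoromethyl member, a propyl group in the propyl member. Each reactant has a four-membered ring of C1, C3, O9 and C4, in which C3 carries the carbonyl oxygen outside the ring, C1 is a methylene carbon and C4 bears one hydrogen besides the varied group. In both members the ring bonds C1-C4 and O9-C3 break, and no bond forms. C1-C3 rises to a double bond, and C4-O9 rises to a double bond. The varied group stands directly on C4, an atom that loses a bond. Ketene, built from C1 and C3, is a product of both members. The other product holds C4 and O9 as its carbonyl group: trifluoroacetaldehyde from the trifluoromethyl member, butanal from the propyl member.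

Both members' barriers are counted from the reactant at its lowest located minimum; gaps of 1.0 kcal/mol or less are left uncalled; no structure is optimised anew for the other kind of energy: geometries and harmonic frequencies are those of B3LYP-D3(BJ)/def2-SVP; every barrier below is computed at B3LYP-D3(BJ)/def2-SVP in the gas phase; zero-point-corrected means that the zero-point energy of the harmonic vibrations is added to the electronic energy.

For the trifluoromethyl member the barrier in electronic energy is 56.9 kcal/mol, for the propyl member it is 54.1 kcal/mol; the gap is 2.8 kcal/mol, and the lower barrier is the propyl member's.

The barriers in the zero-point-corrected energy are 53.6 kcal/mol for the trifluoromethyl member and 50.8 kcal/mol for the propyl member: the two lie 2.8 kcal/mol apart, and the propyl member has the lower barrier.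

From electronic energy to the zero-point-corrected energy the trifluoromethyl member's barrier moves by -3.3 kcal/mol and the propyl member's by -3.3 kcal/mol; the gap, the propyl member's barrier less the trifluoromethyl member's, stays at -2.8 kcal/mol: no move, to the tenth.

Across 170 counted pairs of 138 reactions in this class, a single barrier moves by a median of 3.0 kcal/mol, the gap of a pair by a median of 0.2 kcal/mol, signs left aside; eight of ten gaps keep within 0.5 kcal/mol; where the gap is called in electronic energy, in 129 pairs, the order holds in the zero-point-corrected energy in 124, turns in none and is too close to call in 5; this pair is among those counted.

If a further pair of this class is in question, the gap in electronic energy carries over to the zero-point-corrected energy as it is, within 0.5 kcal/mol in eight cases of ten; a barrier by itself moves by 3.0 kcal/mol in the median, at least twice as far as a gap (0.2 kcal/mol); how true the harmonic treatment is lies outside these numbers.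

For this pair the gap's move is 0.0 kcal/mol: within the 0.5 kcal/mol of eight in ten; the pair's order holds: the propyl member has the lower barrier in electronic energy and in the zero-point-corrected energy.

How often such an estimate holds was counted on some computed cases of the class; for further cases it may hold less often.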